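`Clc1ccccc1[N:7]=[N+:3]=[N-:5].COC(=O)C[C:8]#[CH:4]>>COC(=O)C[c:8]1[n:7](-c2ccccc2Cl)[n:3][n:5][cH:4]1`

`N#CC[N:7]=[N+:3]=[N-:5].COC(=O)C[C:8]#[CH:4]>>COC(=O)C[c:8]1[n:7](CC#N)[n:3][n:5][cH:4]1`

The two reactions shown share their class: either one, taken from left to right as drawn, is a 1,3-dipolar cycloaddition of an azide to an alkyne.

The single change between the two structures is the group on N7: a benzene ring bearing chlorine in the 2-chlorophenyl member, a methylene carrying a cyano group in the cyanomethyl member. On the left-hand side of each reaction I have two separate molecules. One is the organic azide, a chain of three nitrogens, N7, N3 and N5. The other is an alkyne, the same for both members: C4 is the terminal carbon and holds a hydrogen, and C8 is joined to a methylene that carries a methyl ester. On the right-hand side there is one molecule, with a five-membered ring of three nitrogens and two carbons. Two new bonds close that ring, N7-C8 and N5-C4. No atom has parted from a neighbour it had: the triple bond C8-C4 is now a ring bond, and so is N3-N5, drawn double in the azide. The changed group stands directly on N7, an atom that takes a new bond, on both sides of each reaction. In the 2-chlorophenyl member a ring carbon is bonded to N7, and the chlorine stands on the neighbouring ring carbon. In the cyanomethyl member the methylene carbon is bonded to N7, and the cyano group is attached to that methylene. In the product the group is therefore next to C8, while N5 and C4 are each two bonds from N7.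

A reaction energy is, for both members, the difference between the separate, relaxed molecules of the two sides, left-hand side subtracted from right-hand side; two reaction energies within 1.0 kcal/mol of each other are too close to call; otherwise the more negative one is named as the lower; reactants and products keep the structures optimised at B3LYP-D3(BJ)/def2-SVP, at whichever level their energy is computed; the four reaction energies are electronic energies, computed for the gas phase.

At B3LYP-D3(BJ)/def2-SVP the reaction energy of the 2-chlorophenyl member is -74.9 kcal/mol and that of the cyanomethyl member -79.7 kcal/mol, so that the cyanomethyl member lies 4.8 kcal/mol lower.

The 2-chlorophenyl member has a reaction energy of -76.1 kcal/mol at ωB97M-V/def2-TZVP, the cyanomethyl member one of -78.2 kcal/mol: the cyanomethyl member is lower in reaction energy by 2.1 kcal/mol.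

Subtracting the 2-chlorophenyl member's reaction energy from the cyanomethyl member's gives the energy of a formal exchange: the cyanomethyl member's reaction forwards, the 2-chlorophenyl member's backwards.

From B3LYP-D3(BJ)/def2-SVP to ωB97M-V/def2-TZVP, -1.2 kcal/mol is the shift of the 2-chlorophenyl member's reaction energy and +1.5 kcal/mol that of the cyanomethyl member's: the difference goes from -4.8 kcal/mol to -2.1 kcal/mol, a change of 2.7 kcal/mol.

In this class, where 697 pairs of 504 reactions are counted, a pair's difference changes by a median of 0.4 kcal/mol, against 0.6 kcal/mol for a reaction energy alone, both as sizes; in eight pairs out of ten the change is 0.8 kcal/mol or less; ranking is possible at B3LYP-D3(BJ)/def2-SVP for 438 pairs: at ωB97M-V/def2-TZVP the ranking comes out the same in 398, opposite in none, too close to call in 40; the pairs counted for the class include this pair.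

If a further pair from the class is to be judged, take the difference at ωB97M-V/def2-TZVP to be its value at B3LYP-D3(BJ)/def2-SVP: within 0.8 kcal/mol of that value eight times out of ten; of the 438 ranked pairs the ranking survives in 398; for a single reaction energy the median shift is 0.6 kcal/mol: above a difference's 0.4 kcal/mol, yet under twice that; what is measured is the change of level, not the error of either level.

The rule, applied to this pair, misses by 2.7 kcal/mol, outside the 0.8 kcal/mol allowed; at B3LYP-D3(BJ)/def2-SVP as at ωB97M-V/def2-TZVP, the lower reaction energy belongs to the cyanomethyl member.

How often such an estimate holds was counted on some computed cases of the class; for further cases it may hold less often.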